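`CS[C:1](=[S:5])[O:8][C:7](C)(CCC#N)[CH3:4]>>CS[C:1]([SH:5])=[O:8].C[C:7](CCC#N)=[CH2:4]`

`CS[C:1](=[S:5])[O:8][C:7](C)(CC(F)(F)F)[CH3:4]>>CS[C:1]([SH:5])=[O:8].C[C:7](CC(F)(F)F)=[CH2:4]`

The two reactions drawn here belong to one class: read from left to right, each is a Chugaev elimination.

Same in both: a xanthate ester of a tertiary alcohol, with a methylthio group on the thiocarbonyl carbon C1, S5 double-bonded to C1, and O8 linking C1 to the tertiary carbon C7. C7 carries two methyl groups, one of them C4, plus the chain that differs. The bond changes are also the same for the cyanomethyl member and the trifluoromethyl member. H4 passes from C4 to S5: H4-S5 forms and H4-C4 breaks. C7-O8 breaks. C4-C7 rises to a double bond, O8-C1 rises to a double bond, and C1-S5 drops to a single bond. At the transition state, H4, C4, C7, O8, C1 and S5 form a ring of six atoms.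

One group differs. C7 bears a methylene carbon in each member, and that methylene carries a cyanomethyl group in the cyanomethyl member and a trifluoromethyl group in the trifluoromethyl member. Neither group is bonded to a reacting atom: the methylene stands between the group and C7. Each member gives the same small carbonyl fragment, with C1 carrying the methylthio group, the thiol S5-H4 and a double bond to O8. The other product is an alkene with its double bond between C4 and C7, and C7 keeps the second methyl group and the chain.

No structure is optimised anew in the solvent model: the geometries are the gas-phase ones; electronic energy and the level B3LYP-D3(BJ)/def2-SVP apply to every barrier here; two barriers that lie 1.0 kcal/mol or less apart count as too close to call; the zero of both barriers is the reactant at its lowest located minimum.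

In the gas phase the calculation gives 28.9 kcal/mol for the cyanomethyl member and 30.3 kcal/mol for the trifluoromethyl member, a gap of 1.4 kcal/mol with the cyanomethyl member as the lower.

The cyanomethyl member comes to a barrier of 26.9 kcal/mol in a conductor-like polarizable continuum model of toluene, the trifluoromethyl member to one of 28.7 kcal/mol; the gap is 1.8 kcal/mol, and the lower barrier is the cyanomethyl member's.

The cyanomethyl member's barrier moves by -2.0 kcal/mol from the gas phase to the conductor-like model of toluene, the trifluoromethyl member's by -1.6 kcal/mol; the trifluoromethyl member's barrier less the cyanomethyl member's makes a gap of +1.4 kcal/mol before the change and of +1.8 kcal/mol after, a move of 0.4 kcal/mol.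

Over 119 counted pairs, made of 134 reactions of this class, 0.8 kcal/mol is the median size of a barrier's move and 0.3 kcal/mol that of a gap's; eight of ten gaps move by 0.6 kcal/mol or less; the order that is called in the gas phase, in 86 pairs, stands in the conductor-like model of toluene in 80, is turned round in none and is too close to call in 6; this pair is one of those counted.

Turning to a further pair of the class, take the gap in the gas phase as the estimate of the gap in the conductor-like model of toluene, usually to within 0.6 kcal/mol; a barrier by itself moves by 0.8 kcal/mol in the median, at least twice as far as a gap (0.3 kcal/mol); these numbers are on the change of medium alone, not on how true the continuum model is.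

This pair's own move of the gap, 0.4 kcal/mol, lies within the 0.6 kcal/mol that covers eight cases of ten; the cyanomethyl member has the lower barrier in the gas phase and in the conductor-like model of toluene alike: the order holds.

How often such an estimate holds was counted on some computed cases of the class; for further cases it may hold less often.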